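Question: for the step `COC[C:3](=[CH2:4])[CH2:1][O:9][S@@:5](C)=O>>COC[C:3]([CH2:4][S@:5](C)(=O)=[O:9])=[CH2:1]`, how high is the barrier, what is the reaction energy, and what do both come to at each level of theory?

The bond C4-S5 has to form and the bond C1-O9 has to break. In the reactant, C1 carries O9, O9 carries S5, and the carbon-carbon double bond runs from C3 to C4. In the product, S5 sits on C4, O9 stays on sulfur alone, and the double bond runs from C3 to C1. Read from the drawing, C3-C1 rises to a double bond, C4-C3 drops to a single bond, and O9-S5 rises to a double bond. The step drawn here, read from left to right, is a [2,3] rearrangement of an allyl sulfinate to an allyl sulfone. At the saddle point the reacting atoms form a ring of five atoms.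

The saddle point and the minima on both sides were optimised at B3LYP-D3(BJ)/def2-SVP, and every other level here is a single point on those structures. How high does the saddle point stand, and what separates the two ends of the step? What follows is electronic energy at B3LYP-D3(BJ)/def2-SVP in the gas phase, with each barrier counted from the reactant at its lowest located minimum, wherever nothing else is named. For this rearrangement the calculation finds a barrier of 38.1 kcal/mol above the reactant at its lowest located minimum, in electronic energy at B3LYP-D3(BJ)/def2-SVP in the gas phase. Across the whole step it places a reaction energy of 4.3 kcal/mol between the reactant and the product, each at its lowest located minimum, in electronic energy at B3LYP-D3(BJ)/def2-SVP in the gas phase.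

The first single point leaves out the dispersion term and uses B3LYP/def2-SVP. What does that give? The saddle point now comes with a barrier of 39.9 kcal/mol above the reactant at its lowest located minimum, in electronic energy at B3LYP/def2-SVP//B3LYP-D3(BJ)/def2-SVP in the gas phase. The two ends of the step are separated by a reaction energy of 6.5 kcal/mol between the reactant and the product, each at its lowest located minimum, in electronic energy at B3LYP/def2-SVP//B3LYP-D3(BJ)/def2-SVP in the gas phase. At B3LYP-D3(BJ)/def2-SVP, in electronic energy, the D3(BJ) dispersion term lowers the barrier, counted from the reactant at its lowest located minimum, by 1.8 kcal/mol.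

Next, the basis set changes and the functional stays, with B3LYP-D3(BJ)/def2-TZVP. What becomes of the two numbers? The calculation now has a barrier of 31.0 kcal/mol above the reactant at its lowest located minimum, in electronic energy at B3LYP-D3(BJ)/def2-TZVP//B3LYP-D3(BJ)/def2-SVP in the gas phase. Beside it stands a reaction energy of -10.2 kcal/mol between the reactant and the product, each at its lowest located minimum, in electronic energy at B3LYP-D3(BJ)/def2-TZVP//B3LYP-D3(BJ)/def2-SVP in the gas phase. With B3LYP-D3(BJ)/def2-SVP as the reference, B3LYP-D3(BJ)/def2-TZVP//B3LYP-D3(BJ)/def2-SVP gives a barrier, counted from the reactant at its lowest located minimum, that is 7.1 kcal/mol lower, in electronic energy in the gas phase.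

On that same basis set, the functional changes. Here the saddle point has a barrier of 33.2 kcal/mol above the reactant at its lowest located minimum, in electronic energy at PBE0-D3(BJ)/def2-TZVP//B3LYP-D3(BJ)/def2-SVP in the gas phase. The step as a whole shows a reaction energy of -13.4 kcal/mol between the reactant and the product, each at its lowest located minimum, in electronic energy at PBE0-D3(BJ)/def2-TZVP//B3LYP-D3(BJ)/def2-SVP in the gas phase. With B3LYP-D3(BJ)/def2-SVP as the reference, PBE0-D3(BJ)/def2-TZVP//B3LYP-D3(BJ)/def2-SVP gives a barrier, counted from the reactant at its lowest located minimum, that is 4.9 kcal/mol lower, in electronic energy in the gas phase.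

The remaining level differs in both functional and basis set. What does it give on the same structures? Its answer for the saddle point is a barrier of 41.5 kcal/mol above the reactant at its lowest located minimum, in electronic energy at ωB97X-D/6-311+G(d,p)//B3LYP-D3(BJ)/def2-SVP in the gas phase. For the two ends it gives a reaction energy of -1.8 kcal/mol between the reactant and the product, each at its lowest located minimum, in electronic energy at ωB97X-D/6-311+G(d,p)//B3LYP-D3(BJ)/def2-SVP in the gas phase. With B3LYP-D3(BJ)/def2-SVP as the reference, ωB97X-D/6-311+G(d,p)//B3LYP-D3(BJ)/def2-SVP gives a barrier, counted from the reactant at its lowest located minimum, that is 3.4 kcal/mol higher, in electronic energy in the gas phase. Outside that comparison, ωB97M-V/def2-TZVP, which benchmarks usually find more accurate, gives this step a reaction energy of -10.0 kcal/mol on the same geometries. ωB97M-V/def2-TZVP also gives this step a barrier of 40.0 kcal/mol, though there it is not clearly the better level.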